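For `[H]/N=[CH:9]\[C@@H:3](C)[CH:6]=O>>C[CH:3]=[C:6]=O.N=[CH2:9]`, with C9-H6 to be made and C6-H6 and C3-C9 to be broken, what barrier do two kinds of calculation give, and what does that say for a next step of the same class?

The class of this step gathers steps that start from one molecule, drawn from two public data sets and recomputed alike, in each of which, as here, a carbon-hydrogen bond forms, a carbon-carbon bond breaks, a carbon-hydrogen bond breaks and a carbon-carbon single bond becomes a double bond. Of a structure only the changing bonds, and which of them have an atom in common, decide on membership; 10 non-hydrogen atoms is the largest member's size.

The reactant is an open-chain aldehyde that also carries an imine. Its central carbon, C3, is a stereocentre and bears a methyl group, a hydrogen, the aldehyde carbon C6 and the imine carbon C9. C6 bears the carbonyl oxygen and H6, the aldehyde hydrogen. C9 bears one hydrogen of its own and a double bond to a nitrogen, and that nitrogen bears a hydrogen. In the step C6-H6 breaks, C9-H6 forms and C3-C9 breaks, which leaves two molecules, and C3-C6 rises to a double bond. At the saddle point C3, C6, H6 and C9 form a ring of four atoms. One product is methylketene, in which C6 now bears C3 and the oxygen alone, and C3 bears the methyl group and a hydrogen. The other is methanimine, in which C9 now bears the former H6, its own hydrogen and the nitrogen.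

Counted from the minimum at the reactant end of the path: electronic energies, gas phase, geometries from B3LYP-D3(BJ)/def2-SVP throughout. This step's barrier reads 79.3 kcal/mol at M06-2X/def2-TZVP and 80.3 kcal/mol at ωB97M-V/def2-TZVP, a move by +1.0 kcal/mol. For that change the class's median is +0.2 kcal/mol over 309 steps computed alike; eight of ten lie between -1.6 kcal/mol and +1.3 kcal/mol; this step lies inside that span. A small median move, +0.2 kcal/mol: the allowance is what to mind; the barrier at ωB97M-V/def2-TZVP of a next step computed alike is estimated by its barrier at M06-2X/def2-TZVP with the class's median added, give or take 1.8 kcal/mol: the sum lay that near in eight of ten or more of the steps counted. This step's own barriers, 79.3 kcal/mol at M06-2X/def2-TZVP and 80.3 kcal/mol at ωB97M-V/def2-TZVP, differ by 1.0 kcal/mol; once the median is added the distance is 0.8 kcal/mol (the sum: 79.5 kcal/mol): within the allowance. This step belongs to the 309 steps counted.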